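`CC(C)O[C:4](=[CH2:9])[CH2:3][S@@:1](C)=[O:8]`

The bonds at issue are C9-O8 and C3-S1, in `CC(C)O[C:4](=[CH2:9])[CH2:3][S@@:1](C)=[O:8]>>CC(C)O[C:4]([CH2:9][O:8][S:1]C)=[CH2:3]`. As drawn, from left to right, this step is a [2,3]-sigmatropic rearrangement of an allylic sulfoxide or selenoxide (the Mislow-Evans type).

What is the molecule on the left? It is a sulfoxide and also an enol ether. S1 bears a methyl group, O8 by a double bond, and the methylene carbon C3, and its configuration is drawn. C3 is joined to C4, which carries an isopropoxy group through its oxygen and has a double bond to the methylene carbon C9. The chain O8, S1, C3, C4, C9 has a double bond at each end.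

What is the molecule on the right? It is a sulfenate ester, with O8 as a single oxygen between S1 and the methylene carbon C9. S1 bears the methyl group and O8, and no configuration is drawn at it. C9 is joined to C4, and C3 is now a terminal methylene carbon.

Which bonds are new and which are gone? C9-O8 forms, and it joins the two ends of the chain. C3-S1 breaks, and S1 is then tied to the carbon skeleton through O8 alone. C4-C3 rises to a double bond. C9-C4 drops to a single bond, and S1-O8 drops to a single bond.

One set of geometries, optimised at B3LYP-D3(BJ)/def2-SVP, serves both levels; a reaction energy is the difference between the reactant and the product, each at its lowest located minimum; the energies are electronic, in the gas phase. For this step the calculation gives a reaction energy of -8.5 kcal/mol at B3LYP-D3(BJ)/def2-SVP and of 2.4 kcal/mol at ωB97M-V/def2-TZVP: a shift of +10.9 kcal/mol; the reaction energy's sign turns between the two levels. For this class (139 counted steps), the median shift is +8.8 kcal/mol, with eight of ten between +2.1 kcal/mol and +10.7 kcal/mol; this step is among those counted and lies over that span. As to a further step of the class, the reaction energy at ωB97M-V/def2-TZVP is estimated as the one at B3LYP-D3(BJ)/def2-SVP plus 8.8 kcal/mol; the margin is 6.7 kcal/mol (how far the span above reaches from its median); what the margin covers is the shift's spread among the counted steps, not the error of either level. Worked on this step, -8.5 kcal/mol plus 8.8 kcal/mol makes 0.3 kcal/mol; the value computed at ωB97M-V/def2-TZVP is 2.4 kcal/mol; 2.1 kcal/mol apart, inside the margin; since the margin is the span's longer side, a step beyond the end nearer the median can still lie inside it.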